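`C[C:1]1=[CH:9][CH:7]=[CH:8][C@@H:2]1[SiH3:3]`

A: The silyl group sits on C2, the one saturated carbon of the five-membered ring, and the methyl group sits next door on C1. Drawn out, the step is `C[C:1]1=[CH:9][CH:7]=[CH:8][C@@H:2]1[SiH3:3]>>C[C@@:1]1([SiH3:3])[CH:9]=[CH:7][CH:8]=[CH:2]1`.

B: What are the neighbours of those two carbons on the left-hand side?

A: C1 is joined to C2 and doubly bonded to C9. C2 is joined to C8, and C8 is doubly bonded to C7. C9 and C7 are joined by a single bond, so the two double bonds form a diene in the ring.

B: And on the right-hand side?

A: There C1 is the saturated ring carbon, and it carries both the methyl group and the silyl group. C2 holds its hydrogen and its two ring neighbours. The double bonds stand at C9-C7 and C2-C8.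

B: So which bonds have to change?

A: Si3-C1 forms and Si3-C2 breaks. In the ring, C2-C8 rises to a double bond, C9-C7 rises to a double bond, C1-C9 drops to a single bond, and C7-C8 drops to a single bond.

B: What do we call that?

A: The step drawn here, read from left to right, is a [1,5]-sigmatropic shift of a silyl group around a cyclopentadiene ring.

B: What would one expect from the structures alone, before any energy comes in?

A: The forecaster reasoned that silicon was large and that its long polarisable bond to carbon could bridge two adjacent ring carbons. It pictured a three-centre arrangement with silicon roughly equidistant from C1 and C2. It pictured the remaining pi electrons spread over C7, C8, C9 and the two termini.

B: What would that mean for the motion of the two bonds to silicon?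

A: The forecaster concluded that they would change together in one synchronous motion. It expected a path that ran in a single stage through one transition state.

B: And its place on the path, and its height?

A: The forecaster argued that a quaternary carbon bearing methyl and silyl groups would be somewhat less favourable than the starting arrangement. It expected a mildly uphill step with the transition state essentially in the middle. For the height the forecaster reasoned from the weak bond to silicon and the mild destabilisation of the product.

B: Then on to the calculation. What are the terms?

A: Energies are given in electronic energy at B3LYP-D3(BJ)/def2-SVP in the gas phase, unless something else is named, and a barrier is counted from the minimum at the reactant end of the path. Also, by bond order is meant the Wiberg bond order in the IAO basis, by charge the IAO charge.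

B: What do we follow along the path?

A: The silicon atom and its two ring carbons, C1 and C2. The two distances from silicon are what to read. At 50% of the stretch of the path in which the bonds change the electronic energy at B3LYP-D3(BJ)/def2-SVP in the gas phase is 15.0 kcal/mol above the minimum at the reactant end of the path, with Si3-C1 at 2.19 Å (bond order 0.36), Si3-C2 at 2.12 Å (0.50).

B: Where does the transition state lie, and how high is it?

A: The transition state lies at 54% of the stretch of the path in which the bonds change. For its place on the path, the blind forecast that the transition state would be central holds: judged by how far the bond changes have come, the transition state is central. The calculation gives a 15.3 kcal/mol barrier in electronic energy above the minimum at the reactant end of the path at B3LYP-D3(BJ)/def2-SVP in the gas phase. Beside it stands a 13.6 kcal/mol barrier in electronic energy above the minimum at the reactant end of the path at ωB97M-V/def2-TZVP//B3LYP-D3(BJ)/def2-SVP in the gas phase. The blind forecast of 16.0 kcal/mol for the barrier in electronic energy above the minimum at the reactant end of the path at B3LYP-D3(BJ)/def2-SVP in the gas phase came out 0.7 kcal/mol too high, which counts as a hit.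

B: Do the two bonds to silicon change together, or one after the other?

A: Si3-C1 is half changed at 54% of the stretch of the path in which the bonds change. Likewise, Si3-C2 is half changed at 54% of that stretch. As to the sequence, the blind forecast that the two bonds would change together along the path is left without a verdict here.

B: And the shape of the path as a whole?

A: The forecast that the path would run in one stage holds: the path has a single stage.

B: And past the transition state, what is there to look at?

A: The same two distances from silicon. At 75% of the stretch of the path in which the bonds change the electronic energy at B3LYP-D3(BJ)/def2-SVP in the gas phase is 11.1 kcal/mol above the minimum at the reactant end of the path, with Si3-C1 at 2.01 Å (bond order 0.66), Si3-C2 at 2.35 Å (0.18). The point at 75% of that stretch is not the path's end: its energy stands 7.4 kcal/mol above the minimum at the product end of the path. The step comes with a reaction energy in electronic energy between the minima at the two ends of the path at B3LYP-D3(BJ)/def2-SVP in the gas phase that comes to 3.7 kcal/mol.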